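`CCC[C:1]([C-:7](C(F)(F)F)[N+:8](C)=[CH2:9])=[O:2]>>CCC[C:1]1=[C:7](C(F)(F)F)[N:8](C)[CH2:9][O:2]1`

`COC(OC)[C:1]([C-:7](C(F)(F)F)[N+:8](C)=[CH2:9])=[O:2]>>COC(OC)[C:1]1=[C:7](C(F)(F)F)[N:8](C)[CH2:9][O:2]1`

The two reactions drawn here belong to one class: read from left to right, each is a ring closure of an acyl azomethine ylide to a 4-oxazoline.

The single change between the two structures is the group on C1: the propyl member carries a straight three-carbon chain there, the dimethoxymethyl member a single carbon bearing two methoxy groups and one hydrogen. Everything else in the drawings is common to both. Each reactant is an open-chain molecule with a formal negative charge on C7 and a formal positive charge on N8. C7 holds a trifluoromethyl group and is bonded to the carbonyl carbon C1, whose oxygen is O2. N8 holds a methyl group and is double-bonded to C9, a methylene end. So O2 and C9 are the two ends of a five-atom chain. In both reactions one new bond forms, C9-O2, and no bond breaks outright. As drawn, C1-O2 drops to a single bond, N8-C9 drops to a single bond, and C7-C1 rises to a double bond. The varied group sits on C1, which keeps its three neighbours and gains no new neighbour; C1 is directly bonded to O2, one of the two atoms of the new bond. Each product is a neutral five-membered ring of O2, C1, C7, N8 and C9, with the varied group on C1, the trifluoromethyl group on C7 and the methyl group on N8.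

Electronic energy and the gas phase apply to every barrier here; at 1.0 kcal/mol or less a gap counts as too close to call; a barrier means, for both members, the height above the reactant at its lowest located minimum; the energies at both levels rest on the geometries optimised at B3LYP-D3(BJ)/def2-SVP.

For the propyl member the barrier at M06-2X/def2-TZVP is 4.0 kcal/mol, for the dimethoxymethyl member it is 5.6 kcal/mol; the gap is 1.6 kcal/mol, and the lower barrier is the propyl member's.

The propyl member's barrier stands at 1.3 kcal/mol and the dimethoxymethyl member's at 2.5 kcal/mol at ωB97M-V/def2-TZVP, a gap of 1.2 kcal/mol with the propyl member as the lower.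

The barriers move by -2.7 kcal/mol for the propyl member and by -3.1 kcal/mol for the dimethoxymethyl member between M06-2X/def2-TZVP and ωB97M-V/def2-TZVP: the gap (the dimethoxymethyl member's barrier less the propyl member's) goes from +1.6 kcal/mol to +1.2 kcal/mol and so moves by 0.4 kcal/mol.

Taking the counted pairs of the class together, 30 pairs of 33 reactions, a single barrier moves by a median of 2.7 kcal/mol, the gap of a pair by a median of 0.1 kcal/mol, signs left aside; eight of ten gaps stay within 0.2 kcal/mol; the order that is called at M06-2X/def2-TZVP, in 12 pairs, stands at ωB97M-V/def2-TZVP in 12, is turned round in none and is too close to call in none; this pair is among those counted.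

As for a further pair of this class, the gap at ωB97M-V/def2-TZVP is usually found within 0.2 kcal/mol of the gap at M06-2X/def2-TZVP; the barriers themselves move at least twice as far: 2.7 kcal/mol in the median against 0.1 kcal/mol; these numbers are on the change of level alone, not on how true either level is.

Here the gap moves by 0.4 kcal/mol, which is beyond the allowance of 0.2 kcal/mol; the propyl member has the lower barrier at M06-2X/def2-TZVP and at ωB97M-V/def2-TZVP alike: the order holds.

How often such an estimate holds was counted on some computed cases of the class; for further cases it may hold less often.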